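`C=CC[N+:1](=[CH2:6])[O-:3].C1CC1[CH:7]=[CH2:9]`

Five atoms carry the whole change: C6, N1 and O3 of `C=CC[N+:1](=[CH2:6])[O-:3]`, and C7 and C9 of `C1CC1[CH:7]=[CH2:9]`. At the saddle point these reacting atoms form a ring of five, in the exo shape. What must happen can be read from the drawn structures. C6-C7 forms and O3-C9 forms, which joins the two molecules at both ends. C6-N1 drops to a single bond, and C7-C9 drops to a single bond. The formal charges on N1 and O3 are gone in `C=CC[N:1]1[CH2:6][C@@H:7](C2CC2)[CH2:9][O:3]1`. The allyl group stays on N1 and the cyclopropyl group stays on C7, both untouched.

That is the step. What has to be known before any barrier can be quoted? The saddle point and the minima on both sides were optimised at B3LYP-D3(BJ)/def2-SVP; every other level enters as a single point on those geometries. As for the convention, barriers are counted from the separated molecules; unless something else is named they are given in electronic energy, in the gas phase, at B3LYP-D3(BJ)/def2-SVP.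

How much does the number depend on the level chosen? The sceptic asks this one level at a time, starting from the geometry's own level. What happens when the same functional and basis set are kept and the dispersion term is left off? Here, going from B3LYP-D3(BJ)/def2-SVP to B3LYP/def2-SVP//B3LYP-D3(BJ)/def2-SVP, in electronic energy in the gas phase, raises the barrier, counted from the separated molecules, by 7.5 kcal/mol. And with the dispersion term kept and the other basis set of that family? In that case, going from B3LYP-D3(BJ)/def2-SVP to B3LYP-D3(BJ)/def2-TZVP//B3LYP-D3(BJ)/def2-SVP, in electronic energy in the gas phase, raises the barrier, counted from the separated molecules, by 4.5 kcal/mol. Next comes another functional on the starting basis set: going from B3LYP-D3(BJ)/def2-SVP to PBE0-D3(BJ)/def2-SVP//B3LYP-D3(BJ)/def2-SVP, in electronic energy in the gas phase, lowers the barrier, counted from the separated molecules, by 1.5 kcal/mol. A third functional is left, with two basis sets. For the one, going from B3LYP-D3(BJ)/def2-SVP to ωB97X-D/def2-SVP//B3LYP-D3(BJ)/def2-SVP, in electronic energy in the gas phase, raises the barrier, counted from the separated molecules, by 1.9 kcal/mol. For the other, going from B3LYP-D3(BJ)/def2-SVP to ωB97X-D/6-311+G(d,p)//B3LYP-D3(BJ)/def2-SVP, in electronic energy in the gas phase, raises the barrier, counted from the separated molecules, by 4.5 kcal/mol.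

Shifts say nothing until the starting value is on hand. How high is the barrier at the geometry's own level? The optimised structures yield a 9.4 kcal/mol barrier in electronic energy above the separated molecules at B3LYP-D3(BJ)/def2-SVP in the gas phase. What do the single points come to, in the same order? The saddle point then stands at a 16.9 kcal/mol barrier in electronic energy above the separated molecules at B3LYP/def2-SVP//B3LYP-D3(BJ)/def2-SVP in the gas phase. After it comes a 14.0 kcal/mol barrier in electronic energy above the separated molecules at B3LYP-D3(BJ)/def2-TZVP//B3LYP-D3(BJ)/def2-SVP in the gas phase. The change of functional brings a 7.9 kcal/mol barrier in electronic energy above the separated molecules at PBE0-D3(BJ)/def2-SVP//B3LYP-D3(BJ)/def2-SVP in the gas phase. The third functional has an 11.3 kcal/mol barrier in electronic energy above the separated molecules at ωB97X-D/def2-SVP//B3LYP-D3(BJ)/def2-SVP in the gas phase. With its other basis set the calculation finds a 14.0 kcal/mol barrier in electronic energy above the separated molecules at ωB97X-D/6-311+G(d,p)//B3LYP-D3(BJ)/def2-SVP in the gas phase.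

One question remains: what does the ring closure return, level by level? At the geometry's own level the answer is a -29.7 kcal/mol reaction energy in electronic energy between the separate, relaxed molecules of the two sides at B3LYP-D3(BJ)/def2-SVP in the gas phase. The dispersion term left off, it is a -23.3 kcal/mol reaction energy in electronic energy between the separate, relaxed molecules of the two sides at B3LYP/def2-SVP//B3LYP-D3(BJ)/def2-SVP in the gas phase. Then come a -23.1 kcal/mol reaction energy in electronic energy between the separate, relaxed molecules of the two sides at B3LYP-D3(BJ)/def2-TZVP//B3LYP-D3(BJ)/def2-SVP in the gas phase and a -37.4 kcal/mol reaction energy in electronic energy between the separate, relaxed molecules of the two sides at PBE0-D3(BJ)/def2-SVP//B3LYP-D3(BJ)/def2-SVP in the gas phase. The list closes with a -37.2 kcal/mol reaction energy in electronic energy between the separate, relaxed molecules of the two sides at ωB97X-D/def2-SVP//B3LYP-D3(BJ)/def2-SVP in the gas phase and a -32.3 kcal/mol reaction energy in electronic energy between the separate, relaxed molecules of the two sides at ωB97X-D/6-311+G(d,p)//B3LYP-D3(BJ)/def2-SVP in the gas phase.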